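`C[N-:1][N+:6]#[C:7]C(F)(F)F.C[C:2]#[C:3]CO`

Five atoms carry every change in this step: N1, N6 and C7 of `C[N-:1][N+:6]#[C:7]C(F)(F)F`, and C2 and C3 of `C[C:2]#[C:3]CO`. At the saddle point these reacting atoms form a ring of five. N1 bears the formal negative charge and a methyl group, N6 the formal positive charge, and C7 the trifluoromethyl group. On the alkyne, C2 holds a methyl group and C3 the hydroxymethyl group.

Which bonds have to be made? The product is `C[n:1]1[n:6][c:7](C(F)(F)F)[c:3](CO)[c:2]1C`. In it C7 is joined to C3 and N1 to C2, so C7-C3 forms and N1-C2 forms, and the two molecules become one. Within the old skeletons nothing is cut: the triple bonds C7-N6 and C3-C2 of the starting molecules are drawn as ring bonds in the product.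

How high is the saddle point, and what does the number depend on? The saddle point and the minima on both sides were optimised at B3LYP-D3(BJ)/def2-SVP, and a convention is needed before any energy is named: unless something else is named, an energy here is an electronic energy at B3LYP-D3(BJ)/def2-SVP in the gas phase, and a barrier is counted from the separated molecules. For the climb to the ring of five reacting atoms the calculation gives a barrier of 3.7 kcal/mol in electronic energy above the separated molecules at B3LYP-D3(BJ)/def2-SVP in the gas phase. The way to the product comes with a reaction energy of -117.4 kcal/mol in electronic energy between the separate, relaxed molecules of the two sides at B3LYP-D3(BJ)/def2-SVP in the gas phase.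

What becomes of these two numbers when the energy is taken anew on the same optimised structures? The next level keeps the name of the method with its dispersion term and changes the basis set. There the step has a barrier of 2.2 kcal/mol in electronic energy above the separated molecules at B3LYP-D3(BJ)/6-31G(d)//B3LYP-D3(BJ)/def2-SVP in the gas phase, and going from B3LYP-D3(BJ)/def2-SVP to B3LYP-D3(BJ)/6-31G(d)//B3LYP-D3(BJ)/def2-SVP, in electronic energy in the gas phase, lowers the barrier, counted from the separated molecules, by 1.5 kcal/mol. The product side is reached with a reaction energy of -117.5 kcal/mol in electronic energy between the separate, relaxed molecules of the two sides at B3LYP-D3(BJ)/6-31G(d)//B3LYP-D3(BJ)/def2-SVP in the gas phase.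

And with that second basis set, when the dispersion term is left out of the name? Single points then yield a barrier of 9.4 kcal/mol in electronic energy above the separated molecules at B3LYP/6-31G(d)//B3LYP-D3(BJ)/def2-SVP in the gas phase. Against the level of the geometry, going from B3LYP-D3(BJ)/def2-SVP to B3LYP/6-31G(d)//B3LYP-D3(BJ)/def2-SVP, in electronic energy in the gas phase, raises the barrier, counted from the separated molecules, by 5.7 kcal/mol. Beside it stands a reaction energy of -109.1 kcal/mol in electronic energy between the separate, relaxed molecules of the two sides at B3LYP/6-31G(d)//B3LYP-D3(BJ)/def2-SVP in the gas phase.

What does the triple-zeta basis set of the geometry's own family give? The answer for the climb is a barrier of 7.4 kcal/mol in electronic energy above the separated molecules at B3LYP-D3(BJ)/def2-TZVP//B3LYP-D3(BJ)/def2-SVP in the gas phase; here going from B3LYP-D3(BJ)/def2-SVP to B3LYP-D3(BJ)/def2-TZVP//B3LYP-D3(BJ)/def2-SVP, in electronic energy in the gas phase, raises the barrier, counted from the separated molecules, by 3.7 kcal/mol. The reaction itself is assigned a reaction energy of -107.3 kcal/mol in electronic energy between the separate, relaxed molecules of the two sides at B3LYP-D3(BJ)/def2-TZVP//B3LYP-D3(BJ)/def2-SVP in the gas phase.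

One level remains, with the same triple-zeta basis set under another method's name. What stands there for the two numbers? For the whole step it returns a reaction energy of -118.5 kcal/mol in electronic energy between the separate, relaxed molecules of the two sides at ωB97M-V/def2-TZVP//B3LYP-D3(BJ)/def2-SVP in the gas phase. The saddle point lies at a barrier of 8.5 kcal/mol in electronic energy above the separated molecules at ωB97M-V/def2-TZVP//B3LYP-D3(BJ)/def2-SVP in the gas phase, and going from B3LYP-D3(BJ)/def2-SVP to ωB97M-V/def2-TZVP//B3LYP-D3(BJ)/def2-SVP, in electronic energy in the gas phase, raises the barrier, counted from the separated molecules, by 4.8 kcal/mol.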